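`CC(=O)[C:9]#[N+:5][O-:8].c1csc([CH:6]=[O:2])c1`

Five reacting atoms, C9, N5, O8, C6 and O2, form the ring at the saddle point of this step: `CC(=O)[C:9]#[N+:5][O-:8].c1csc([CH:6]=[O:2])c1>>CC(=O)[C:9]1=[N:5][O:8][C@@H:6](c2cccs2)[O:2]1`. On the left, C9 carries the acetyl group and is triple-bonded to N5, which bears the positive charge, while O8 bears the negative one. The aldehyde partner has its C6-O2 double bond on a thiophene ring. As drawn, from left to right, this step is a 1,3-dipolar cycloaddition of a nitrile oxide to a carbonyl group. Two new bonds form, C9-O2 and O8-C6. O2-C6 drops to a single bond. C9-N5 is drawn triple on the left and double on the right. In the product, C6 carries a hydrogen and the thiophene ring.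

The saddle point and the minima on both sides were optimised at B3LYP-D3(BJ)/def2-SVP, and every other level here is a single point on those geometries. Anyone planning this reaction wants a barrier, so how high is it at the geometry's own level? What do the other levels give on the same structures, and how far does each stand from that starting value?

Unless something else is named, an energy here is an electronic energy at B3LYP-D3(BJ)/def2-SVP in the gas phase and a barrier is counted from the separated molecules. The starting value is an 8.7 kcal/mol barrier in electronic energy above the separated molecules at B3LYP-D3(BJ)/def2-SVP in the gas phase. A single point on the same structures gives a 9.4 kcal/mol barrier in electronic energy above the separated molecules at PBE0-D3(BJ)/def2-SVP//B3LYP-D3(BJ)/def2-SVP in the gas phase. Next comes an 11.9 kcal/mol barrier in electronic energy above the separated molecules at PBE0-D3(BJ)/def2-TZVP//B3LYP-D3(BJ)/def2-SVP in the gas phase. Another single point brings a 14.4 kcal/mol barrier in electronic energy above the separated molecules at M06-2X/6-311+G(d,p)//B3LYP-D3(BJ)/def2-SVP in the gas phase. The last level gives a 16.2 kcal/mol barrier in electronic energy above the separated molecules at ωB97X-D/def2-TZVP//B3LYP-D3(BJ)/def2-SVP in the gas phase.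

Now the whole step, from the two starting molecules to the ring product. The geometry's own level has a -26.2 kcal/mol reaction energy in electronic energy between the separate, relaxed molecules of the two sides at B3LYP-D3(BJ)/def2-SVP in the gas phase. The single points start with a -32.0 kcal/mol reaction energy in electronic energy between the separate, relaxed molecules of the two sides at PBE0-D3(BJ)/def2-SVP//B3LYP-D3(BJ)/def2-SVP in the gas phase. Next comes a -31.1 kcal/mol reaction energy in electronic energy between the separate, relaxed molecules of the two sides at PBE0-D3(BJ)/def2-TZVP//B3LYP-D3(BJ)/def2-SVP in the gas phase. Then there is a -34.4 kcal/mol reaction energy in electronic energy between the separate, relaxed molecules of the two sides at M06-2X/6-311+G(d,p)//B3LYP-D3(BJ)/def2-SVP in the gas phase. The last of them is a -29.4 kcal/mol reaction energy in electronic energy between the separate, relaxed molecules of the two sides at ωB97X-D/def2-TZVP//B3LYP-D3(BJ)/def2-SVP in the gas phase.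

Back to the barrier, and to the distance of each level from the starting value. Taking the levels in the same order, in electronic energy in the gas phase, the change from B3LYP-D3(BJ)/def2-SVP to PBE0-D3(BJ)/def2-SVP//B3LYP-D3(BJ)/def2-SVP moves the barrier, counted from the separated molecules, by 0.7 kcal/mol: the two values count as about the same. With the other basis set, in electronic energy in the gas phase, the change from B3LYP-D3(BJ)/def2-SVP to PBE0-D3(BJ)/def2-TZVP//B3LYP-D3(BJ)/def2-SVP raises the barrier, counted from the separated molecules, by 3.2 kcal/mol. For the third level, in electronic energy in the gas phase, the change from B3LYP-D3(BJ)/def2-SVP to M06-2X/6-311+G(d,p)//B3LYP-D3(BJ)/def2-SVP raises the barrier, counted from the separated molecules, by 5.7 kcal/mol. And for the final level, in electronic energy in the gas phase, the change from B3LYP-D3(BJ)/def2-SVP to ωB97X-D/def2-TZVP//B3LYP-D3(BJ)/def2-SVP raises the barrier, counted from the separated molecules, by 7.5 kcal/mol.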